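Start with the ring of five reacting atoms at the saddle point of this step, `C/[CH:1]=[S+:9]/[O-:2].C=CC(=O)[CH:4]=[CH2:8]>>C=CC(=O)[C@@H:4]1[C@H:1](C)[S:9][O:2][CH2:8]1`. Which atoms are they? C1, S9 and O2 belong to the reactant with the methyl group. There, C1 carries that methyl group and one hydrogen and is doubly bonded to S9; S9 bears the formal plus charge, and O2, singly bonded to S9, bears the formal minus charge. The other reactant is a ketone with a vinyl group on each side of the carbonyl. C4 and C8 are the two carbons of one of those vinyl groups: C4 stands next to the carbonyl carbon, and C8 is the methylene end.

What has to happen? Follow the labels across the arrow. C1 is bonded to C4 in the product, so C1-C4 forms. O2 is bonded to C8 there, so O2-C8 forms. These two bonds form in the same step. C1-S9 drops to a single bond, and C4-C8 drops to a single bond. S9 and O2 stay joined, and the product bears no formal charge on either atom.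

What does the product look like? It holds a ring of five atoms, and going round it you meet C4, C1, S9, O2 and C8, with C8 closing back onto C4. The methyl group stays on C1, and the carbonyl group stays on C4. The second vinyl group, on the other side of that carbonyl, passes through the step as drawn, with its double bond intact. C1 and C4 are both stereocentres in the product. The transition state of this step is endo, with the ketone's carbonyl group s-cis to the reacting C4-C8 double bond. How high is the barrier?

Each number in a solvent rests on single points at the gas-phase geometries, in electronic energy at B3LYP-D3(BJ)/def2-SVP, and is set against the gas phase; the barrier is counted from the complex of the two partners; up to 0.5 kcal/mol counts as about the same. The calculation gives this cycloaddition a barrier of 10.3 kcal/mol in the gas phase. Acetonitrile raises the barrier by 0.5 kcal/mol in the conductor-like model and raises it by 0.1 kcal/mol in SMD: both count as about the same as in the gas phase. Toluene raises the barrier by 0.2 kcal/mol in the conductor-like model and raises it by 0.1 kcal/mol in SMD: both count as about the same as in the gas phase. In the conductor-like model the barrier comes out about the same in acetonitrile and in toluene: 0.3 kcal/mol apart. The charges are IAO charges. The labelled atoms are the carbon C1, the sulfur S9 and the oxygen O2 of the methyl-bearing reactant and the reacting vinyl carbons C4 and C8 of the ketone: C1-C4 forms, O2-C8 forms, C1-S9 drops to a single bond and C4-C8 drops to a single bond. The labelled atoms bear 0.46 e less charge, whatever its sign, at the transition state than at the reactant end of the path. In every 100 steps computed alike whose labelled atoms bear over 0.10 e less charge, signs aside, at the transition state, acetonitrile in the conductor-like model lowers the barrier in 31, raises it in 33 and leaves it about the same in 36: this step belongs to the 36 with about the same barrier; in SMD acetonitrile leaves this step's barrier about the same. Oxidised sulfur needs a larger basis than def2-SVP. This step's gas-phase barrier is better taken from ωB97M-V/def2-TZVP, which on the same geometries gives 17.9 kcal/mol.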